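Bonds to make and break in `CC(=O)[C:4]#[N+:7][N-:6]C.Fc1cc(F)cc([C:8]#[N:9])c1>>CC(=O)[c:4]1[n:7][n:6](C)[c:8](-c2cc(F)cc(F)c2)[n:9]1`: C4-N9 and N6-C8 form, and no bond breaks outright. C4-N7 and N9-C8 are each drawn triple on the left, and both stay as bonds in the product, where each is a ring bond. The step drawn here, read from left to right, is a 1,3-dipolar cycloaddition of a nitrile imine to a nitrile.

The nitrile imine is a three-atom chain of C4, N7 and N6, with N7 in the middle. N7 is triple-bonded to C4, singly bonded to N6, and carries the formal positive charge. N6 carries the formal negative charge and a methyl group. C4 carries an acetyl group, whose carbonyl carbon is bonded directly to C4, and C4 has no other substituent.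

The nitrile is a benzene ring with a cyano group and two fluorines, both fluorines meta to the cyano group. C8 is the cyano carbon, bonded to the ring and triple-bonded to N9. N9 is the terminal nitrogen and bears nothing else.

The labels pair the ends of the two reactants: C4 bonds to N9, the cyano nitrogen, and N6 bonds to C8, the cyano carbon. The acetyl carbonyl, the methyl on N6 and the carbon-fluorine bonds are absent from the list of bonds that change.

The product is drawn neutral, and what is new in it is a five-membered ring of three nitrogens and two carbons, running C4, N7, N6, C8, N9. In that ring C4 bears the acetyl group, N6 its methyl group and C8 the difluorophenyl ring.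

Electronic energies in the gas phase, barriers from the separated molecules; both levels on geometries from B3LYP-D3(BJ)/def2-SVP. -2.3 kcal/mol: by so much this step's barrier moves from M06-2X/def2-TZVP, 9.2 kcal/mol, to ωB97M-V/def2-TZVP, 6.9 kcal/mol. The class's own record, 32 steps computed alike: a median move of -1.9 kcal/mol, eight of ten from -2.3 kcal/mol to -1.3 kcal/mol: this step lies at the lower edge of that span. What to allow for on a next step of this class computed alike: 0.6 kcal/mol around the barrier at M06-2X/def2-TZVP with the class's median added, as in eight of ten or more of these steps. For this step the sum is 7.3 kcal/mol and the barrier at ωB97M-V/def2-TZVP 6.9 kcal/mol: 0.4 kcal/mol apart, within the allowance; without the median added the miss is 2.3 kcal/mol; this step is one of the 32 steps counted.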